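Two bonds change in `c1(C(NCc2c(F)cc(cc2)F)=O)c[n:8]c2n(cccc2)c1=O.[CH3:4][Br:3]>>c1c(cc(c(c1)CNC(=O)c1c[n+:8](c2ccccn2c1=O)[CH3:4])F)F.[Br-:3]`: N8-C4 forms and C4-Br3 breaks. What happens here is a substitution of halide by the ring nitrogen of a pyridine-type ring. The substrate is built on two fused six-membered rings, and N8 is a ring nitrogen that carries no substituent. One neighbour of N8 is a ring carbon bearing a single hydrogen, and the ring carbon beyond it carries the amide group with its difluorobenzyl arm. The other neighbour of N8 is the fusion carbon, which is also bonded to the second ring nitrogen. C4 is a methyl carbon, with three hydrogens and Br3 as its substituents. In the product, N8 is bonded to C4 and two ring carbons and bears a formal positive charge, while Br3 appears as bromide.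

What remains open can be put as questions. How long are the two bonds at the saddle point, how much bonding does each carry there, and which partner gives electrons? Two reference distances frame the first question: a C4-Br3 distance of 1.94 Å at the path's start and an N8-C4 distance of 1.48 Å at the end of the path. The saddle point shows 1.89 Å for N8-C4 and 2.51 Å for C4-Br3 at the saddle. The charges and the Wiberg bond orders stem from GFN2-xTB. On this scale, the computed saddle point has N8-C4 with a bond order of 0.43 in the transition structure and C4-Br3 with a bond order of 0.49. As for the electrons, the substrate has given up charge at the transition state, and the bromomethane has taken up charge at the transition state.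

How high does the barrier lie? The neural network potential OrbMol v2 supplied both geometries and energies. One convention applies: gas-phase electronic energy is meant, counted from the separated molecules, if nothing else is said. This step has a barrier of 31.0 kcal/mol. The path started from a single starting conformer. The potential imitates ωB97M-V with def2-TZVPD.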